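`C=[C:7]1[O:9][C:5](=O)[C@:4]1(C)c1ccncc1`

You have four bonds to watch today: C4-C7, C5-O9, C4-C5 and O9-C7. Here they are in the reaction as drawn: `C=[C:7]1[O:9][C:5](=O)[C@:4]1(C)c1ccncc1>>C=[C:7]=[O:9].C[C:4](c1ccncc1)=[C:5]=O`. As drawn, from left to right, this step is a [2+2] cycloreversion of a 4-alkylidene beta-lactone to two ketenes.

What stands on the left? One molecule, `C=[C:7]1[O:9][C:5](=O)[C@:4]1(C)c1ccncc1`, built around a four-membered ring of C4, C5, O9 and C7. Walk round that ring with me. C7 carries a methylene group on a double bond outside the ring, and a single bond joins it to O9. O9 links C7 to C5. C5 is the carbonyl carbon of the lactone, with its own oxygen on a double bond outside the ring. C4 closes the ring back to C7.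

What else sits on C4? A methyl group, and a pyridine ring attached through the carbon opposite the ring nitrogen. With C5 and C7, that gives C4 four different neighbours, and you can see that it is a stereocentre as drawn.

Which bonds have to go? Two opposite sides of the ring: C4-C7 breaks and C5-O9 breaks. Does a bond form between two atoms that were apart on the left? No, the drawing has none.

What is new on the right? Two molecules and two double bonds. In `C=[C:7]=[O:9]`, O9-C7 rises to a double bond, and C7 bears the methylene group and O9 alone. In `C[C:4](=[C:5]=O)c1ccncc1`, C4-C5 rises to a double bond, C5 keeps its oxygen, and C4 bears the methyl group and the pyridine ring and is a stereocentre no longer.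

Both barriers count from the reactant at its lowest located minimum, at B3LYP-D3(BJ)/def2-SVP in the gas phase, with geometries and harmonic frequencies of that level; in this class one molecule passes through the saddle point. Added here is the change in zero-point energy, the energy that a molecule's vibrations keep even at absolute zero. This reaction's barrier: 48.0 kcal/mol in electronic energy, 45.4 kcal/mol with zero-point energy; the correction is -2.6 kcal/mol. Four in five of 55 counted reactions of the class show a correction from -3.1 kcal/mol to -2.6 kcal/mol, median -2.8 kcal/mol. A margin of 0.3 kcal/mol around the electronic barrier less 2.8 kcal/mol took in at least four in five of these reactions: keep it for a further reaction. For this reaction the median correction gives 45.2 kcal/mol, the computed barrier 45.4 kcal/mol: a gap of 0.2 kcal/mol, inside the margin.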